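A: Start with the drawn structures: `FC(F)(F)c1cc[c:1]([C:5](=[O:2])[N-:9][Cl:3])cc1>>FC(F)(F)c1cc[c:1]([N:9]=[C:5]=[O:2])cc1.[Cl-:3]`. C5 is a carbonyl carbon: it carries O2 by a double bond, and its two other neighbours are the ring carbon C1 and N9. N9 holds the formal negative charge, and its second neighbour is Cl3.

B: Go on to the ring.

A: It is a benzene ring of six carbons. The trifluoromethyl group stands para to C1, on the ring carbon across from it. Apart from C1 and that carbon, the ring positions carry hydrogen.

B: Now read the right side of the arrow.

A: There N9 sits on C1, and C5 stands between N9 and O2, with a double bond to each. Cl3 is a free chloride ion with the negative charge.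

B: Name the bonds, then.

A: C1-N9 forms, C1-C5 breaks and N9-Cl3 breaks. C5-N9 rises to a double bond. C1 trades C5 for N9 as its partner, and the chlorine goes off with the negative charge.

A: The step drawn here, read from left to right, is a Hofmann rearrangement of an N-haloamide anion to an isocyanate and a halide ion.

B: Fix the terms before any numbers.

A: Energies are given in electronic energy at B3LYP-D3(BJ)/ma-def2-SVP (with p functions on hydrogen) in a conductor-like polarizable continuum model of water, unless something else is named, and a barrier is counted from the minimum at the reactant end of the path; the geometries were optimised in that medium too. By bond order is meant the Wiberg bond order in the IAO basis.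

B: Then walk along the path, with an eye on the atoms around N9.

A: Look at C1-N9, C1-C5 and N9-Cl3: at 24% of the stretch of the path in which the bonds change the electronic energy at B3LYP-D3(BJ)/ma-def2-SVP (with p functions on hydrogen) in a conductor-like polarizable continuum model of water is 12.5 kcal/mol above the minimum at the reactant end of the path, with C1-N9 at 2.12 Å (bond order 0.15), C1-C5 at 1.56 Å (0.81), N9-Cl3 at 2.21 Å (0.62).

B: Where does the transition state lie?

A: The transition state lies at 38% of the stretch of the path in which the bonds change. Judged by how far the bond changes have come at the transition state, 43% on average (under 40% early, over 60% late), the transition state is central; the per cent of the stretch says where it lies on the way, which is another measure.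

B: How high is it?

A: The climb comes out as a barrier in electronic energy above the minimum at the reactant end of the path at B3LYP-D3(BJ)/ma-def2-SVP (with p functions on hydrogen) in a conductor-like polarizable continuum model of water that comes to 16.1 kcal/mol. Next to that stands a barrier in electronic energy above the minimum at the reactant end of the path at ωB97M-V/def2-TZVP//B3LYP-D3(BJ)/ma-def2-SVP (with p functions on hydrogen) in a conductor-like polarizable continuum model of water that comes to 23.5 kcal/mol.

B: Do C1-N9, C1-C5 and N9-Cl3 change together or one after the other?

A: Along the path N9-Cl3 changes before C1-N9, and along the path C1-C5 lags behind N9-Cl3. The path runs in one stage.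

B: Give me the mark for each of them.

A: N9-Cl3 reaches half of its change at 32% of the stretch of the path in which the bonds change, C1-N9 reaches half of its change at 49% of that stretch, and C1-C5 reaches half of its change at 49% of that stretch.

B: Go on past the transition state, to C1 and Cl3.

A: C1-N9 and N9-Cl3 again: at 51% of the stretch of the path in which the bonds change the electronic energy at B3LYP-D3(BJ)/ma-def2-SVP (with p functions on hydrogen) in a conductor-like polarizable continuum model of water is 11.3 kcal/mol above the minimum at the reactant end of the path, with C1-N9 at 1.77 Å (bond order 0.56), C1-C5 at 1.71 Å (0.46), N9-Cl3 at 2.58 Å (0.11). At 51% of that stretch the path is not yet at its end: the energy there lies 57.2 kcal/mol above the minimum at the product end of the path. The calculation finds a reaction energy in electronic energy between the minima at the two ends of the path at B3LYP-D3(BJ)/ma-def2-SVP (with p functions on hydrogen) in a conductor-like polarizable continuum model of water that comes to -45.9 kcal/mol. With the geometries unchanged, a better level, ωB97M-V/def2-TZVP, gives this step a reaction energy of -37.6 kcal/mol.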